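`CC(=O)/[CH:2]=[N+:3](/C)[O-:5].COC[N:9]=[CH2:7]`

As drawn, C2 of the nitrone `CC(=O)/[CH:2]=[N+:3](/C)[O-:5]` bears an acetyl group and one hydrogen, while N3, double-bonded to C2, bears a methyl group and the oxygen O5, with a positive formal charge on N3 and a negative one on O5. The imine `COC[N:9]=[CH2:7]` has an unsubstituted methylene end, C7, double-bonded to N9, and N9 bears a methoxymethyl group, joined through its methylene carbon. The product side holds one molecule, `COC[N:9]1[O:5][N:3](C)[C@@H:2](C(C)=O)[CH2:7]1`. The step drawn here, read from left to right, is a 1,3-dipolar cycloaddition of a nitrone to an imine. This way round is one of two ways in which these two partners could add; calculation alone does not settle which way such partners take in an experiment. Two bonds are new on the product side: C2-C7 forms between the nitrone carbon and the imine's methylene end, and O5-N9 forms between the nitrone oxygen and the imine nitrogen. The two carbon-nitrogen double bonds of the reactants are gone: C2-N3 drops to a single bond, and C7-N9 drops to a single bond. The product is a five-membered ring of C2, N3, O5, N9 and C7, in that sequence, with N3, O5 and N9 as an unbroken chain of three heteroatoms. C2 is a stereocentre, drawn with one configuration. The formal charges on N3 and O5 are gone; N3 carries three single bonds, to its methyl group, C2 and O5, and N9 carries three, to its methoxymethyl group, C7 and O5. Both levels are run on one set of geometries, from B3LYP-D3(BJ)/def2-SVP; the energies are electronic, in the gas phase; reaction energies are differences between the separate, relaxed molecules of the two sides. At B3LYP-D3(BJ)/def2-SVP this step's reaction energy is 1.7 kcal/mol; at B3LYP-D3(BJ)/def2-TZVP it is 8.9 kcal/mol: the reaction energy shifts by +7.2 kcal/mol. Among the 73 steps counted for this class, the shift has its median at +7.7 kcal/mol; +6.9 kcal/mol to +9.6 kcal/mol holds eight of ten; this step is not among those counted; it lies inside that span. For a further step in this class, add 7.7 kcal/mol to its reaction energy at B3LYP-D3(BJ)/def2-SVP to estimate the one at B3LYP-D3(BJ)/def2-TZVP, with a margin of 1.9 kcal/mol (how far the span above reaches from its median); what the margin covers is the shift's spread among the counted steps, not the error of either level. For this step the rule yields 1.7 kcal/mol plus 7.7 kcal/mol, that is 9.4 kcal/mol; at B3LYP-D3(BJ)/def2-TZVP the calculation gives 8.9 kcal/mol; the difference, 0.5 kcal/mol, is inside the margin. This step's reaction energy is better taken from ωB97M-V/def2-TZVP, which on the same geometries gives -2.7 kcal/mol. Whether the step is uphill or downhill therefore depends on the level.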